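Which bonds are made and broken in the step `CC(C)(C)[C:6]1=[C:11](C)[CH2:10][CH:3]=[CH:9][CH2:4]1>>CC(C)(C)[c:6]1[c:11](C)[cH:10][cH:3][cH:9][cH:4]1.[H][H]`, and what sits at the reacting atoms? As drawn, from left to right, this step is a loss of dihydrogen from a cyclohexa-1,4-diene to an arene. H4-H10 has to be made, and H4-C4 and C10-H10 have to be broken. The reactant `C[C:11]1=[C:6](C(C)(C)C)[CH2:4][CH:9]=[CH:3][CH2:10]1` is a six-membered carbon ring with two ring double bonds, C6-C11 and C3-C9. C4 and C10 are its two methylene carbons, separated by three ring bonds in either direction. H4 is one of the two hydrogens on C4, and H10 is one of the two hydrogens on C10. C4 is joined to C6 and C9, and C10 is joined to C11 and C3. C6 bears a tert-butyl group, C11 bears a methyl group, and C3 and C9 bear one hydrogen each. H4 and H10 end up in dihydrogen, `[H][H]`. What is new in the arene `C[c:11]1[cH:10][cH:3][cH:9][cH:4][c:6]1C(C)(C)C` is a benzene ring of the six carbons, where C4 and C10 each bear one hydrogen. In that ring C4-C6, C4-C9, C11-C10 and C10-C3 gain double-bond character, and C6-C11 and C3-C9 give up their drawn double-bond character. In this class one molecule passes through the saddle point; level, geometries and harmonic frequencies: B3LYP-D3(BJ)/def2-SVP; an ideal gas, 298.15 K, 1 atm; barriers count from the reactant at its lowest located minimum. From electronic to Gibbs free energy a barrier adds three changes: zero-point energy, thermal enthalpy, and entropy times minus the temperature. This step has an electronic barrier of 43.3 kcal/mol; in free energy it stands at 39.2 kcal/mol: a correction of -4.1 kcal/mol. The class is counted over 107 steps: their median correction is -4.0 kcal/mol, and four in five of them fall between -4.4 kcal/mol and -3.6 kcal/mol; the step told here lies inside that range. An estimate for a further step of the class: its electronic barrier with 4.0 kcal/mol taken off, give or take 0.4 kcal/mol; at least four counted steps in five bear that out. Here: 43.3 kcal/mol less 4.0 kcal/mol leaves 39.3 kcal/mol, against 39.2 kcal/mol computed: 0.1 kcal/mol apart, inside the margin.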